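`COC(=O)[C@H]1[C@H](N(C)C)[C@H:7]2[CH:6]=[N:1][C@@H:3]1[N:2]=[N:4]2`

C7-N4 and N2-C3 are the bonds at stake in `COC(=O)[C@H]1[C@H](N(C)C)[C@H:7]2[CH:6]=[N:1][C@@H:3]1[N:2]=[N:4]2>>COC(=O)[C@H]1[C@H](N(C)C)[CH:7]=[CH:6][N:1]=[CH:3]1.[N:4]#[N:2]`.

The step drawn here, read from left to right, is a retro-Diels-Alder loss of dinitrogen from the bicyclic adduct of an azine and an alkene.

What is the reactant? The molecule `COC(=O)[C@@H]1[C@@H:3]2[N:1]=[CH:6][C@@H:7]([N:4]=[N:2]2)[C@H]1N(C)C` is a bicycle with two bridgehead carbons, C3 and C7. Three bridges of two atoms each span them: C6 and N1, joined by a double bond; N2 and N4, joined by a double bond; and two saturated carbons.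

What sits at the reacting atoms? C3 and C7 each carry one hydrogen, and C6 carries one hydrogen as well. C7 is bonded to the saturated carbon that bears the dimethylamino group, and C3 to the saturated carbon that bears the methyl ester group. Each of these two saturated carbons also carries one hydrogen.

What stands on the product side? One molecule is dinitrogen, `[N:4]#[N:2]`, made of N4 and N2. The other, `COC(=O)[C@@H]1C=NC=C[C@H]1N(C)C`, is a six-membered ring with one nitrogen and two double bonds, and it bears the dimethylamino and methyl ester groups on neighbouring carbons.

Which bonds are gone, and which are new? C7-N4 breaks and N2-C3 breaks, and N4 and N2 leave the ring system as one molecule. No bond joins two atoms that were apart in the reactant. Between atoms already bonded, C7-C6 rises to a double bond, C3-N1 rises to a double bond, and N1-C6 drops to a single bond. N4-N2 rises to a triple bond.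

All energies are electronic energies in the gas phase; by reaction energy is meant the difference between the separate, relaxed molecules of the two sides; one set of geometries, optimised at B3LYP-D3(BJ)/def2-SVP, serves both levels. The reaction energy of this step is -35.3 kcal/mol at B3LYP/def2-SVP, -29.7 kcal/mol at B3LYP-D3(BJ)/def2-SVP, a shift of +5.6 kcal/mol. Over 538 counted steps of this class, the shift has its median at +5.4 kcal/mol; +4.8 kcal/mol to +5.9 kcal/mol holds eight of ten; among those counted, this step lies inside that span. As to a further step of the class, the reaction energy at B3LYP-D3(BJ)/def2-SVP is estimated as the one at B3LYP/def2-SVP plus 5.4 kcal/mol; 0.6 kcal/mol is the margin, that span's farthest reach from its median; what the margin covers is the shift's spread among the counted steps, not the error of either level. Applied to this step, the rule turns -35.3 kcal/mol into -29.9 kcal/mol (plus 5.4 kcal/mol); at B3LYP-D3(BJ)/def2-SVP the calculation gives -29.7 kcal/mol; the difference, 0.2 kcal/mol, is inside the margin.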